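The step is drawn as `N#C[C:6]([CH:7]=[CH2:2])=[CH2:5].C1CC1[CH:8]=[S:9]>>N#C[C:6]1=[CH:7][CH2:2][C@H:8](C2CC2)[S:9][CH2:5]1`. Partner A is `[CH2:2]=[CH:7][C:6](=[CH2:5])C#N`, which bears C2, C5, C6 and C7, and partner B is `[S:9]=[CH:8]C1CC1`, which bears C8 and S9. In partner A, C2 and C5 are the two methylene ends of a chain running through C7 and C6. A cyano group sits on C6, directly next to the reacting end C5, while C7 carries only hydrogen. In partner B, C8 bears the cyclopropyl group and one hydrogen and is double-bonded to S9.

The step drawn here, read from left to right, is a hetero-Diels-Alder reaction of a diene with a thiocarbonyl compound.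

Joining C2 to C8 and C5 to S9 closes a six-membered ring, and C2-C8 and C5-S9 are the new bonds. The drawing also demands a reorganisation of the remaining links: C7-C6 rises to a double bond, C2-C7 and C6-C5 each drop to a single bond, and C8-S9 drops to a single bond. Three questions are open. How long are the new bonds at the saddle point, how far has each come, and where does that point lie between the two ends of the path?

The optimised saddle point has lengths of 2.39 Å for C2-C8 and 2.38 Å for C5-S9 at the transition state. For comparison, the path finishes with C2-C8 measuring 1.55 Å at the product end of the path and C5-S9 measuring 1.84 Å. Charges are IAO charges and bond orders are Wiberg bond orders in the IAO basis, at B3LYP-D3(BJ)/def2-SVP. On that scale, C2-C8 has made 28% of its change in bond order at the transition state, and C5-S9 has made 41% of its change in bond order. The two forming bonds have made 35% of their change in bond order on average, and the saddle point is early. Along the path the bonds change in one stage.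

Which pairing of frontier orbitals lies closer in energy? The gap from the HOMO of partner B to the LUMO of partner A at B3LYP-D3(BJ)/def2-SVP, 3.9 eV, is smaller than the gap from the HOMO of partner A to the LUMO of partner B at B3LYP-D3(BJ)/def2-SVP, 5.2 eV.

How high is the climb? Unless something else is named, barriers are counted from the separated molecules and given in electronic energy, in the gas phase, at ωB97M-V/def2-TZVP//B3LYP-D3(BJ)/def2-SVP. In the calculation, the barrier in electronic energy above the separated molecules in the gas phase, always with the saddle point and the minima on both sides as optimised at B3LYP-D3(BJ)/def2-SVP, comes to 5.1 kcal/mol at B3LYP-D3(BJ)/def2-SVP, 7.8 kcal/mol at B3LYP-D3(BJ)/def2-TZVP, 10.3 kcal/mol at M06-2X/def2-TZVP, 5.1 kcal/mol at PBE0-D3(BJ)/def2-TZVP and 11.3 kcal/mol at ωB97M-V/def2-TZVP. Does a continuum medium move that barrier? Going from the gas phase to the SMD (solvation model based on density) continuum model of acetonitrile at B3LYP-D3(BJ)/def2-SVP, in electronic energy, moves the barrier, counted from the separated molecules, by 0.3 kcal/mol: the two values count as about the same. Where does the step end? The calculation places it at a reaction energy of -42.0 kcal/mol in electronic energy between the separate, relaxed molecules of the two sides at ωB97M-V/def2-TZVP//B3LYP-D3(BJ)/def2-SVP in the gas phase.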